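In `CCCS(=O)(=O)[N:6]=[S@:7](C)[CH2:1][C:8](C)=[CH2:5]>>CCCS(=O)(=O)[N:6]([CH2:5][C:8](C)=[CH2:1])[S:7]C`, N6 carries a propylsulfonyl group and a double bond to S7. S7 also bears a methyl group and the methylene carbon C1, and C1 is joined to C8, which carries its own methyl group and a double bond to the methylene end C5. Across the step the C5-N6 bond forms and the C1-S7 bond breaks; C8-C1 rises to a double bond and C5-C8 drops to a single bond. In the product, N6 carries the sulfonyl group, S7 with its methyl group, and C5. The step drawn here, read from left to right, is a [2,3] rearrangement of an allyl sulfilimine to an N-allyl sulfenamide.

The forecaster pictured the sulfilimine as a polarized ylide with a nucleophilic nitrogen beside a sulfonium-like sulfur. It reasoned that this arrangement and a compact cyclic transition state of six electrons would make the shift easy. The forecaster argued that an ordinary sulfur-nitrogen single bond and a normal carbon-nitrogen single bond would replace the weak, charge-separated ylide bond. It concluded that this gain in bonding should carry the step downhill.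

Unless something else is named, barriers are counted from the reactant at its lowest located minimum and given in electronic energy, in the gas phase, at ωB97M-V/def2-TZVP//B3LYP-D3(BJ)/def2-SVP. The calculation gives a 21.5 kcal/mol barrier in electronic energy above the reactant at its lowest located minimum at ωB97M-V/def2-TZVP//B3LYP-D3(BJ)/def2-SVP in the gas phase. The blind forecast of 17.0 kcal/mol for the barrier in electronic energy above the reactant at its lowest located minimum at ωB97M-V/def2-TZVP//B3LYP-D3(BJ)/def2-SVP in the gas phase lies 4.5 kcal/mol under the calculated value.

With zero-point energy included, the saddle point shows a 20.4 kcal/mol barrier in electronic energy with zero-point energy above the reactant at its lowest located minimum at ωB97M-V/def2-TZVP//B3LYP-D3(BJ)/def2-SVP in the gas phase. The enthalpy of activation is the heat content of the saddle point minus that of the reactant, with zero-point and thermal energy counted on both sides. In these terms the saddle point has a 20.2 kcal/mol barrier in enthalpy above the reactant at its lowest located minimum at ωB97M-V/def2-TZVP//B3LYP-D3(BJ)/def2-SVP in the gas phase. The barrier, counted from the reactant at its lowest located minimum, falls by 1.3 kcal/mol when enthalpy takes the place of electronic energy at B3LYP-D3(BJ)/def2-SVP in the gas phase. Free energy gives a 21.1 kcal/mol barrier in free energy (harmonic, 1 atm) above the reactant at its lowest located minimum at ωB97M-V/def2-TZVP//B3LYP-D3(BJ)/def2-SVP in the gas phase. The treatment of the low modes gives a 20.8 kcal/mol barrier in free energy (low modes after Grimme, 1 atm) above the reactant at its lowest located minimum at ωB97M-V/def2-TZVP//B3LYP-D3(BJ)/def2-SVP in the gas phase. Changing the standard state gives a 21.1 kcal/mol barrier in free energy (harmonic, 1 M) above the reactant at its lowest located minimum at ωB97M-V/def2-TZVP//B3LYP-D3(BJ)/def2-SVP in the gas phase and a 20.8 kcal/mol barrier in free energy (low modes after Grimme, 1 M) above the reactant at its lowest located minimum at ωB97M-V/def2-TZVP//B3LYP-D3(BJ)/def2-SVP in the gas phase.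

The electronic method is the next thing to vary. On the geometries optimised at B3LYP-D3(BJ)/def2-SVP, the saddle point's and those of the minima on both sides, the barrier in electronic energy above the reactant at its lowest located minimum in the gas phase comes to 11.3 kcal/mol at B3LYP-D3(BJ)/def2-SVP, 14.5 kcal/mol at B3LYP/6-31G(d), 22.0 kcal/mol at ωB97X-D/def2-TZVP and 21.5 kcal/mol at ωB97M-V/def2-TZVP. Set against B3LYP-D3(BJ)/def2-SVP, B3LYP/6-31G(d)//B3LYP-D3(BJ)/def2-SVP raises the barrier, counted from the reactant at its lowest located minimum, by 3.2 kcal/mol; both barriers are in electronic energy in the gas phase. Set against B3LYP-D3(BJ)/def2-SVP, ωB97X-D/def2-TZVP//B3LYP-D3(BJ)/def2-SVP raises the barrier, counted from the reactant at its lowest located minimum, by 10.7 kcal/mol; both barriers are in electronic energy in the gas phase.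

Continuum solvent models come last. The barrier, counted from the reactant at its lowest located minimum, moves by 0.5 kcal/mol on the way from the gas phase into a conductor-like polarizable continuum model of acetonitrile, at B3LYP-D3(BJ)/def2-SVP, in electronic energy: the two values count as about the same. The barrier, counted from the reactant at its lowest located minimum, moves by 0.1 kcal/mol on the way from the gas phase into the SMD (solvation model based on density) continuum model of acetonitrile, at B3LYP-D3(BJ)/def2-SVP, in electronic energy: the two values count as about the same. The barrier, counted from the reactant at its lowest located minimum, moves by 0.4 kcal/mol on the way from the gas phase into a conductor-like polarizable continuum model of toluene, at B3LYP-D3(BJ)/def2-SVP, in electronic energy: the two values count as about the same. The barrier, counted from the reactant at its lowest located minimum, moves by 0.3 kcal/mol on the way from the gas phase into the SMD (solvation model based on density) continuum model of toluene, at B3LYP-D3(BJ)/def2-SVP, in electronic energy: the two values count as about the same.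

The step ends at a reaction energy of -16.8 kcal/mol in electronic energy between the reactant and the product, each at its lowest located minimum at ωB97M-V/def2-TZVP//B3LYP-D3(BJ)/def2-SVP in the gas phase. The path itself has a reaction energy of -16.1 kcal/mol in electronic energy between the minima at the two ends of the path at ωB97M-V/def2-TZVP//B3LYP-D3(BJ)/def2-SVP in the gas phase. The same path has a reaction energy of -25.9 kcal/mol in electronic energy between the minima at the two ends of the path at B3LYP-D3(BJ)/def2-SVP in the gas phase. The blind forecast of -28.0 kcal/mol for the reaction energy in electronic energy between the reactant and the product, each at its lowest located minimum at ωB97M-V/def2-TZVP//B3LYP-D3(BJ)/def2-SVP in the gas phase lies 11.2 kcal/mol under the calculated value.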